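Start with what you can read off the drawing: `FC(F)(F)/[CH:9]=[CH:5]/[CH:8]=[CH2:2].O=C[C:3](Cl)=[CH2:1]>>O=C[C@:3]1(Cl)[C@@H:9](C(F)(F)F)[CH:5]=[CH:8][CH2:2][CH2:1]1`. On the open chain, C9 carries the trifluoromethyl group and C2 is a bare methylene end, with C5 and C8 between them. On the other molecule, C3 carries a chlorine and a formyl group, and its double-bond partner C1 is a methylene end. What has to happen? Two bonds form, C2-C1 and C9-C3, and they close a six-membered carbon ring. C1-C3, C5-C9 and C2-C8 each drop to a single bond, while C8-C5 rises to a double bond. In the product, C3 and C9, the two atoms with substituents, are neighbours in the ring.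

As drawn, from left to right, this step is a Diels-Alder reaction.

The saddle point you meet here is the exo one, with the formyl group as the reference group, and it is s-cis. At that saddle point the reacting atoms form a ring of six atoms.

How high does it stand? What does each level of theory give for it, and what is the shift at each single point against the geometry's own level? Here the level is B3LYP-D3(BJ)/def2-SVP in the gas phase, energies are told in electronic energy and a barrier is measured from the separated molecules, save where something else is named. The saddle point and the minima on both sides were optimised at B3LYP-D3(BJ)/def2-SVP, and every other level here is a single point on those geometries.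

The geometry's own level has a barrier that comes to 9.3 kcal/mol above the separated molecules, in electronic energy at B3LYP-D3(BJ)/def2-SVP in the gas phase. What comes out of the single points? The first carries a barrier that comes to 19.2 kcal/mol above the separated molecules, in electronic energy at B3LYP/6-31G(d)//B3LYP-D3(BJ)/def2-SVP in the gas phase. A second brings a barrier that comes to 11.1 kcal/mol above the separated molecules, in electronic energy at PBE0-D3(BJ)/def2-TZVP//B3LYP-D3(BJ)/def2-SVP in the gas phase. Two further levels share a functional and differ in basis set. One of them has a barrier that comes to 14.2 kcal/mol above the separated molecules, in electronic energy at ωB97X-D/def2-SVP//B3LYP-D3(BJ)/def2-SVP in the gas phase. The other has a barrier that comes to 16.3 kcal/mol above the separated molecules, in electronic energy at ωB97X-D/6-311+G(d,p)//B3LYP-D3(BJ)/def2-SVP in the gas phase.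

Now look at the two ends of the path, reactants and product. The geometry's own level yields a -45.6 kcal/mol reaction energy between the separate, relaxed molecules of the two sides, in electronic energy at B3LYP-D3(BJ)/def2-SVP in the gas phase. In the same sequence, the single points give a -33.7 kcal/mol reaction energy between the separate, relaxed molecules of the two sides, in electronic energy at B3LYP/6-31G(d)//B3LYP-D3(BJ)/def2-SVP in the gas phase. Then comes a -46.6 kcal/mol reaction energy between the separate, relaxed molecules of the two sides, in electronic energy at PBE0-D3(BJ)/def2-TZVP//B3LYP-D3(BJ)/def2-SVP in the gas phase. Next stands a -52.2 kcal/mol reaction energy between the separate, relaxed molecules of the two sides, in electronic energy at ωB97X-D/def2-SVP//B3LYP-D3(BJ)/def2-SVP in the gas phase. The list closes with a -45.3 kcal/mol reaction energy between the separate, relaxed molecules of the two sides, in electronic energy at ωB97X-D/6-311+G(d,p)//B3LYP-D3(BJ)/def2-SVP in the gas phase.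

Back to the barrier, and now to the shifts, with the levels in the same sequence. From B3LYP-D3(BJ)/def2-SVP to B3LYP/6-31G(d)//B3LYP-D3(BJ)/def2-SVP the barrier, counted from the separated molecules, rises by 9.9 kcal/mol; both barriers are in electronic energy in the gas phase. Next, from B3LYP-D3(BJ)/def2-SVP to PBE0-D3(BJ)/def2-TZVP//B3LYP-D3(BJ)/def2-SVP the barrier, counted from the separated molecules, rises by 1.8 kcal/mol; both barriers are in electronic energy in the gas phase. Then, from B3LYP-D3(BJ)/def2-SVP to ωB97X-D/def2-SVP//B3LYP-D3(BJ)/def2-SVP the barrier, counted from the separated molecules, rises by 4.9 kcal/mol; both barriers are in electronic energy in the gas phase. Finally, from B3LYP-D3(BJ)/def2-SVP to ωB97X-D/6-311+G(d,p)//B3LYP-D3(BJ)/def2-SVP the barrier, counted from the separated molecules, rises by 7.0 kcal/mol; both barriers are in electronic energy in the gas phase.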